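What could the forecaster see? It saw the structures, the bonds that change, the level and the medium. It saw no number of the calculation: no energy, no length, no charge. I start from the same drawing: `C[CH3:3].[H]/[N:2]=[C:6](\C)[N:5]=[C:4]=N>>[H]/N=[C:4](\[N:5]=[C:6](\C)[NH2:2])[CH2:3]C`. Partner A is `C[CH3:3]`, which bears C3 and H3, and partner B is `[H]/[N:2]=[C:6](\C)[N:5]=[C:4]=N`, which bears N2, C4, N5 and C6.

I read the drawing step by step. C3 carries H3. N2 stands at one end of the chain, double-bonded to C6. C6 carries a methyl group and joins N5, and N5 joins C4. C4 is the central carbon of two cumulated double bonds. Two bonds form, C3-C4 and N2-H3. One bond breaks, C3-H3. C6-N2 drops to a single bond, C6-N5 rises to a double bond, and C4-N5 drops to a single bond. Six atoms make up the ring at the transition state: H3, C3, C4, N5, C6 and N2.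

Now the forecaster's reasoning. It reasoned that partner A would be a very poor hydrogen donor. It thought that the groups on the reacting atoms would do little to help. It expected the hydrogen to travel across a geometrically awkward ring. It judged the height of the barrier from these difficulties. It expected C3-H3 to be stretched at the transition state, since breaking that bond should be the hardest part. It expected C3-C4 to be still long at that point. The forecaster concluded that a moderately exothermic step and a difficult bond cleavage should make the transition state central.

Now I turn to the calculation. The path has a single stage, and its saddle point carries a single imaginary frequency of 1558i cm-1. I look at that mode. C3-C4 makes up 1% of the stretching of the three forming and breaking bonds in the imaginary mode, N2-H3 makes up 52% of the stretching of the three forming and breaking bonds in the imaginary mode, and C3-H3 makes up 47% of the stretching of the three forming and breaking bonds in the imaginary mode.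

Next come the lengths. The breaking bond has a C3-H3 distance of 1.10 Å at the reactant end of the path and a C3-H3 distance of 1.35 Å at the transition state. On this bond, the forecast of 1.40 Å for C3-H3 came out 0.05 Å too long, which counts as a hit. For the new carbon-carbon bond, the path holds a C3-C4 distance of 1.51 Å at the product end of the path and a C3-C4 distance of 2.13 Å at the transition state. The forecast of 2.15 Å for C3-C4 came out 0.02 Å too long, which counts as a hit. The new bond to nitrogen shows an N2-H3 distance of 1.36 Å and an N2-H3 distance of 1.01 Å at the product end of the path.

I move from lengths to bond orders. The bond orders are of Wiberg's kind, in the IAO basis and the charges are IAO charges, at B3LYP-D3(BJ)/def2-SVP. The three bonds that form or break have a C3-C4 bond order of 0.36 at the transition state, an N2-H3 bond order of 0.40 and a C3-H3 bond order of 0.44. The chain between N2 and C4 has a C6-N2 bond order of 1.55, a C6-N5 bond order of 1.29 and a C4-N5 bond order of 1.49. C3-C4 stands at 37% of its change in bond order, N2-H3 stands at 44% of its change in bond order, and C3-H3 stands at 54% of its change in bond order. On average the three forming and breaking bonds stand at 45% of their change in bond order. Turning to the position of the saddle point, the blind forecast that the transition state would be central holds: this is a central transition state.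

What about charge? Partner A has given up 0.12 e of charge at the transition state, and partner B has taken up 0.12 e of charge at the transition state. The migrating hydrogen H3 carries 0.13 e on H3 at the reactant end of the path and 0.23 e on H3 at the transition state. The frontier orbitals come next. The gap from the HOMO of partner A to the LUMO of partner B at B3LYP-D3(BJ)/def2-SVP, 8.5 eV, is smaller than the gap from the HOMO of partner B to the LUMO of partner A at B3LYP-D3(BJ)/def2-SVP, 8.9 eV.

That leaves the energies. Energies are given in electronic energy at ωB97M-V/def2-TZVP//B3LYP-D3(BJ)/def2-SVP in the gas phase, unless something else is named, and a barrier is counted from the complex of the two partners. I begin with the cost of deforming the partners. The electronic distortion energy of partner A at B3LYP-D3(BJ)/def2-SVP in the gas phase, 29.2 kcal/mol, and that of partner B, 29.5 kcal/mol, are about the same. Against that cost stands an electronic interaction energy of -17.2 kcal/mol between the two distorted partners at the transition state at B3LYP-D3(BJ)/def2-SVP in the gas phase. The step as a whole has a reaction energy in electronic energy between the minima at the two ends of the path at ωB97M-V/def2-TZVP//B3LYP-D3(BJ)/def2-SVP in the gas phase that comes to -22.7 kcal/mol. The climb comes in two figures. One is a barrier in electronic energy above the separated molecules at B3LYP-D3(BJ)/def2-SVP in the gas phase that comes to 41.4 kcal/mol. The other is a barrier in electronic energy above the complex of the two partners at ωB97M-V/def2-TZVP//B3LYP-D3(BJ)/def2-SVP in the gas phase that comes to 48.6 kcal/mol. The blind forecast of 55.0 kcal/mol for the barrier in electronic energy above the complex of the two partners at ωB97M-V/def2-TZVP//B3LYP-D3(BJ)/def2-SVP in the gas phase came out 6.4 kcal/mol too high.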